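The drawing is `COC(OC)/[C:9](=[C:5](\C)[N-:4][N+:6]#[C:7]C)[CH3:2]>>COC(OC)[C:9](/[C:5](C)=[N:4]\[N:6]=[CH:7]\C)=[CH2:2]`. At one end of the reactant, C7 carries a methyl group and a triple bond to N6. N6 bears the formal plus charge, and N4, joined to N6, bears the formal minus charge. N4 sits on C5, which carries a methyl group of its own and a double bond to C9. C9 carries two groups: the methyl carbon C2, one of whose hydrogens is H2, and a dimethoxymethyl group. As drawn, from left to right, this step is a [1,6] shift of hydrogen from a methyl group, cis to the dipole on the far carbon of the vinyl group, to the nitrile carbon of an N-vinyl nitrile imine, giving an azine. This shift is one of two rival steps of this nitrile imine, and this calculation does not show it to beat the other, ring closure to a 4H-pyrazole. Two bonds to hydrogen change: H2-C2 breaks and H2-C7 forms. Along the chain between those two carbons, C2-C9 rises to a double bond, C9-C5 drops to a single bond and C5-N4 rises to a double bond, while N6-C7 drops from a triple to a double bond. The product, `[CH2:2]=[C:9](/[C:5](C)=[N:4]\[N:6]=[CH:7]\C)C(OC)OC`, carries no formal charges; C2 is now a methylene end, and C7 bears the former H2 beside its methyl group. Barriers from the reactant at its lowest located minimum, in electronic energy, in the gas phase, on geometries optimised at B3LYP-D3(BJ)/def2-SVP. This step's barrier reads 23.8 kcal/mol at B3LYP/def2-SVP and 20.8 kcal/mol at B3LYP-D3(BJ)/def2-SVP, a move by -3.0 kcal/mol. The 99 steps of its class computed alike show -2.5 kcal/mol in the median for that change, eight of ten between -3.3 kcal/mol and -0.9 kcal/mol: this step lies inside that span. The barrier at B3LYP-D3(BJ)/def2-SVP of a next step computed alike is estimated by its barrier at B3LYP/def2-SVP with the class's median added, give or take 1.6 kcal/mol: for eight of ten or more of the counted steps the allowance was enough. If nothing is added, this step's barrier at B3LYP/def2-SVP is 3.0 kcal/mol off the one at B3LYP-D3(BJ)/def2-SVP; the median puts the sum at 21.3 kcal/mol, a distance of 0.5 kcal/mol: within the allowance. This step does not belong to the 99 steps counted.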